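`CC(=O)N1[CH2:7][CH:6]=[C:9](c2ccc(Br)cc2)[CH2:5]1`

H7-C7 breaks, C5-H5 breaks and H7-H5 forms in `CC(=O)N1[CH2:7][CH:6]=[C:9](c2ccc(Br)cc2)[CH2:5]1>>CC(=O)n1[cH:7][cH:6][c:9](-c2ccc(Br)cc2)[cH:5]1.[H][H]`. As drawn, from left to right, this step is a loss of dihydrogen from a five-membered ring (a 1,4-elimination across the ring).

A careful reader checks the drawing before asking anything of it. The ring holds five atoms: the nitrogen with its acetyl group, C5 and C7 on either side of that nitrogen, and C6 and C9 between them. C9 carries the bromophenyl group. H5 is bonded to C5 and H7 to C7. The two departing hydrogens start on different carbons, both attached to the ring nitrogen. The ring bonds change as well, as drawn: C7-C6 rises to a double bond, C9-C5 rises to a double bond, and C6-C9 drops to a single bond.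

What has to be known now? How high is the saddle point that connects this reactant to these products? And does that height belong to the structures alone, or also to the way the energy is taken? Unless the sentence names something else, read every energy as electronic energy at ωB97M-V/def2-TZVP on geometries from B3LYP-D3(BJ)/def2-SVP in the gas phase and every barrier as measured from the reactant at its lowest located minimum. Read on those terms, the step faces a 60.7 kcal/mol barrier at ωB97M-V/def2-TZVP//B3LYP-D3(BJ)/def2-SVP in the gas phase, in electronic energy, above the reactant at its lowest located minimum.

A sceptic asks next what that figure owes to the method behind it. The test is plain to state: leave the atoms where they are and evaluate the energy anew. Level after level on the same structures (the saddle point and the minima on both sides, from B3LYP-D3(BJ)/def2-SVP), the barrier in electronic energy above the reactant at its lowest located minimum in the gas phase reads 58.1 kcal/mol at B3LYP-D3(BJ)/def2-SVP, 57.8 kcal/mol at PBE0-D3(BJ)/def2-TZVP, 62.2 kcal/mol at ωB97X-D/def2-SVP and 60.7 kcal/mol at ωB97M-V/def2-TZVP.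

How far does each replacement move the figure from the method that made the geometries? For one pairing, going from B3LYP-D3(BJ)/def2-SVP to PBE0-D3(BJ)/def2-TZVP//B3LYP-D3(BJ)/def2-SVP, in electronic energy in the gas phase, moves the barrier, counted from the reactant at its lowest located minimum, by 0.3 kcal/mol: the two values count as about the same. For another, going from B3LYP-D3(BJ)/def2-SVP to ωB97X-D/def2-SVP//B3LYP-D3(BJ)/def2-SVP, in electronic energy in the gas phase, raises the barrier, counted from the reactant at its lowest located minimum, by 4.1 kcal/mol.

One question remains: where does the step lead once dihydrogen has left the ring?

The path ends on a 14.9 kcal/mol reaction energy at B3LYP-D3(BJ)/def2-SVP in the gas phase, in electronic energy, between the minima at the two ends of the path. The calculation adds a 16.0 kcal/mol reaction energy at ωB97M-V/def2-TZVP//B3LYP-D3(BJ)/def2-SVP in the gas phase, in electronic energy, between the minima at the two ends of the path.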